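Question: how do the bonds change, and how high is the barrier, when `C[C:5]#[N:3]` and `[CH3:4][CH:9]=[C:1]=O` combine to give `[H]/N=C(/C)C1CC1=O`?

Start with the groups around the reacting atoms. In the nitrile, C5 carries a methyl group and is triply bonded to N3. In the ketene, C1 bears the oxygen and is doubly bonded to C9, and C9 carries the methyl carbon C4, one of whose hydrogens is H4. In the product C9, C1 and C4 make up a three-membered ring that keeps the carbonyl oxygen on C1, and C9 bears an imine carbon, C5, whose nitrogen now holds H4. Read off the drawings, C5-C9 forms, N3-H4 forms, C1-C4 forms, and C4-H4 breaks. The whole labelled change is `C[C:5]#[N:3].O=[C:1]=[CH:9][CH3:4]>>C/[C:5](=[N:3]/[H])[CH:9]1[C:1](=O)[CH2:4]1`. At the saddle point the reacting atoms form a ring of six atoms.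

From the structures alone a forecaster reasoned as follows. It expected C5-C9 to be the opening event, since it thought of C9 as the nucleophilic site of the ketene and of C5 as the electrophilic end of the nitrile. The forecaster argued that N3 would accept H4 only once that contact had put negative charge on it, so that C5-C9 should change before N3-H4. Ring closure was expected to be the closing and most awkward motion. The forecaster concluded that the transition state would be late. It also expected hydrogen delivery and ring closure to make up a second, distinct phase, giving a path in two stages. The barrier was expected to be raised by the cost of cleaving a methyl hydrogen, building the small ring and disturbing the triple bond, and the forecaster thought that charge transfer would offset part of that cost.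

Now the calculation, with its conventions stated at the outset: energies are given in electronic energy at B3LYP-D3(BJ)/def2-SVP in the gas phase, unless something else is named, and a barrier is counted from the complex of the two partners, and bond orders are Wiberg bond orders in the IAO basis and charges are IAO charges.

Follow the path from the reactant end, and look at the two carbon-carbon contacts and at where H4 sits: at 25% of the stretch of the path in which the bonds change the electronic energy at B3LYP-D3(BJ)/def2-SVP in the gas phase is 36.8 kcal/mol above the complex of the two partners, with C1-C4 at 2.32 Å (bond order 0.06), N3-H4 at 1.85 Å (0.07), C5-C9 at 1.93 Å (0.33), C4-H4 at 1.10 Å (0.86). The next thing to locate is the top of the path, and the transition state comes at 47% of the stretch of the path in which the bonds change. On that location, the blind forecast that the transition state would be late does not hold: judged by how far the bond changes have come, the transition state is central.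

Beyond the top, the atoms to watch are H4, now between its two partners no longer, and the ring carbons C1 and C4: at 76% of the stretch of the path in which the bonds change the electronic energy at B3LYP-D3(BJ)/def2-SVP in the gas phase is 48.2 kcal/mol above the complex of the two partners, with C1-C4 at 2.03 Å (bond order 0.59), N3-H4 at 1.04 Å (0.85), C5-C9 at 1.55 Å (0.89), C4-H4 at 2.11 Å (0.05).

As for the sequence of the bonds, along the path C5-C9 changes before C1-C4. For the hydrogen, along the path C4-H4 and N3-H4 change together. The blind forecast that C5-C9 would change before N3-H4 along the path has the numbers leaning in its favour: they put C5-C9 ahead, though not by enough on every measure for a firm call. Concerning the number of phases, the forecast that the path would run in two stages does not hold: along the path the bonds change in one stage.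

Last, the height of the climb. The path's own level yields a barrier in electronic energy above the complex of the two partners at B3LYP-D3(BJ)/def2-SVP in the gas phase that comes to 59.6 kcal/mol. A single-point energy on the same geometries has a barrier in electronic energy above the complex of the two partners at ωB97M-V/def2-TZVP//B3LYP-D3(BJ)/def2-SVP in the gas phase that comes to 66.5 kcal/mol. For the height, the blind forecast of 55.0 kcal/mol for the barrier in electronic energy above the complex of the two partners at B3LYP-D3(BJ)/def2-SVP in the gas phase lies 4.6 kcal/mol under the calculated value.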